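What could the forecaster see, and what was hidden from it? It saw the two structures, `[H]/N=[C:2](\[OH:3])[CH:5]=[C:8](N)N` and `N=[C:2]=[CH:5][C:8](N)(N)[OH:3]`, the list of bonds that change, and the method to be used. It saw no energy, no length and no bond order. Everything else had to be reasoned out.

The drawings themselves say this much. The hydroxyl oxygen O3 sits on C2 in the reactant and on C8 in the product. C2-O3 breaks and C8-O3 forms. Between the two carbons stands C5, so the reacting atoms C2, C5, C8 and O3 close a ring of four atoms at the transition state.

How high would the climb be? The forecaster reasoned that a single atom migrating across a three-carbon unit could not overlap in phase with both ends at once. It reasoned that a four-membered cyclic arrangement would add to the cost. From that the forecaster concluded that the barrier should be the kind that goes with forbidden four-centre migrations.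

Where on the path would the saddle point lie? The forecaster argued that the reactant should be a well-stabilised conjugated molecule. It thought that the product would give this up for a cumulated system and a saturated carbon with three heteroatoms. The forecaster inferred that the transition state should lie toward the product.

How long would the two partial bonds be? The forecaster reasoned that an oxygen bridging the two terminal carbons would have to keep a stretched contact to each. It expected the breaking bond to be a little shorter than the forming one.

Now the geometry, one bond at a time. What has to be known about the new bond is its length at the saddle point, and the optimised structure has C8-O3 at 1.97 Å at the transition state, against C8-O3 at 1.44 Å at the product end of the path. The blind forecast of 1.98 Å for C8-O3 at the transition state is 0.01 Å longer than the calculated value and counts as a hit. The departing bond starts with C2-O3 at 1.39 Å at the reactant end of the path, and the saddle point shows C2-O3 at 1.88 Å at the transition state. On this second distance, the forecast of 1.92 Å for C2-O3 is 0.04 Å longer than the calculated value and counts as a hit.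

How far have the two bonds come? That question needs a definition: charges are IAO charges and bond orders are Wiberg bond orders in the IAO basis, at B3LYP-D3(BJ)/def2-SVP. On that scale, C8-O3 has made 39% of its change in bond order at the transition state, and C2-O3 has made 59% of its change in bond order. Averaged over both, the two forming and breaking bonds have made 49% of their change in bond order on average. As for the place of the saddle point on the path, the blind forecast that the transition state would be late does not hold: the saddle point is central.

What remains is the height. A convention must be fixed before any energy is named: the level is ωB97M-V/def2-TZVP//B3LYP-D3(BJ)/def2-SVP in the gas phase and the energies are given in electronic energy, unless something else is named; a barrier is counted from the minimum at the reactant end of the path. The calculation finds a 57.0 kcal/mol barrier in electronic energy above the minimum at the reactant end of the path at ωB97M-V/def2-TZVP//B3LYP-D3(BJ)/def2-SVP in the gas phase. Concerning that height, the blind forecast of 52.0 kcal/mol for the barrier in electronic energy above the minimum at the reactant end of the path at ωB97M-V/def2-TZVP//B3LYP-D3(BJ)/def2-SVP in the gas phase lies 5.0 kcal/mol under the calculated value.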